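Start with what the drawing itself can vouch for: `C[C@@H:3]1[CH:1]=[C:7](Cl)[CH2:5][C:6]1=[O:9]>>C/[CH:3]=[CH:1]\[C:7](Cl)=[CH2:5].[C-:6]#[O+:9]`. The ring has five atoms, and they run C3, C1, C7, C5, C6 and back to C3. C3 bears a methyl group and one hydrogen, and it is drawn as a stereocentre. C1 bears one hydrogen and C5 is a methylene group. C7 bears the chlorine and shares the ring double bond with C1. C6 is the carbonyl carbon, with O9 on it, and its two ring neighbours are C3 and C5. So one neighbour of the carbonyl carbon carries the methyl group directly, while the other is a methylene group next to the carbon with the chlorine. On the right of the arrow the methyl group is still on C3 and the chlorine is still on C7, in an open chain running C3, C1, C7, C5. Beside that chain stands carbon monoxide, made of C6 and O9.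

Two bonds must break: C3-C6 and C5-C6. C3-C1 rises to a double bond, and so does C7-C5. C1-C7 drops to a single bond. C6-O9 goes from the double bond of the ketone to the triple bond of carbon monoxide. As drawn, from left to right, this step is a cheletropic loss of carbon monoxide from a cyclic ketone to a diene.

How the bonds to C6 change along the path, and what the path costs, cannot be read off a drawing. What might someone with only these structures anticipate?

The forecaster reasoned that both bonds to C6 would lengthen in a single concerted stage. It reasoned that the methyl group on C3 should stabilise that terminus better than the chlorine on C7 would stabilise C5. From this the forecaster concluded that C3-C6 would change before C5-C6. The forecaster expected a central transition state, roughly midway along the path. It also guessed a figure for the barrier and thought that the alkyl substitution should lower it slightly.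

To test any of this, one has to know the energy and the state of the bonds at points along the path. Two conventions need fixing. Unless something else is named, an energy here is an electronic energy at B3LYP-D3(BJ)/def2-SVP in the gas phase, and a barrier is counted from the minimum at the reactant end of the path. For the bonds, by bond order is meant the Wiberg bond order in the IAO basis, by charge the IAO charge.

What do the two bonds to C6 look like near the start of the stretch in which they change? 3% into the stretch of the path in which the bonds change, the electronic energy at B3LYP-D3(BJ)/def2-SVP in the gas phase stands at 18.3 kcal/mol above the minimum at the reactant end of the path; C3-C6 is 1.61 Å long (bond order 0.90), C5-C6 is 1.65 Å long (0.88).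

The next thing to ask about is the top of the path: what does it cost to get there? The calculation gives a barrier of 56.0 kcal/mol in electronic energy above the minimum at the reactant end of the path at B3LYP-D3(BJ)/def2-SVP in the gas phase. Beside it stands a barrier of 59.2 kcal/mol in electronic energy above the minimum at the reactant end of the path at ωB97M-V/def2-TZVP//B3LYP-D3(BJ)/def2-SVP in the gas phase. On the figure for the climb, the blind forecast of 47.0 kcal/mol for the barrier in electronic energy above the minimum at the reactant end of the path at B3LYP-D3(BJ)/def2-SVP in the gas phase came out 9.0 kcal/mol too low.

A height is one question and the place of the summit is another. Where along the path does it lie? The transition state comes at 54% of the stretch of the path in which the bonds change. And what has become of the two bonds to C6 at that place? 54% into the stretch of the path in which the bonds change, the electronic energy at B3LYP-D3(BJ)/def2-SVP in the gas phase stands at 56.0 kcal/mol above the minimum at the reactant end of the path; C3-C6 is 2.10 Å long (bond order 0.40), C5-C6 is 2.19 Å long (0.37). The point at 54% of that stretch is not the path's end: its energy stands 28.4 kcal/mol above the minimum at the product end of the path. The step comes with a 27.6 kcal/mol reaction energy in electronic energy between the minima at the two ends of the path at B3LYP-D3(BJ)/def2-SVP in the gas phase.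

How far along the stretch does each bond to C6 reach its midpoint of change? C3-C6 is half changed at 49% of the stretch of the path in which the bonds change, and C5-C6 is half changed at 46% of that stretch. And how do the two compare at the summit? C5-C6 and C3-C6 are about equally far along at the transition state. As for the sequence of the two bonds, the blind forecast that C3-C6 would change before C5-C6 along the path stays open: the calculation does not settle it. The forecast that the transition state would be central holds: judged by how far the bond changes have come, the transition state is central. The profile as a whole remains to be asked about: the forecast that the path would run in one stage holds: the path runs in one stage.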